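What the forecaster could see were the structures and the bonds that change; what it could not see was any number of the calculation. The drawn reaction is `c12nc(OC)c[n:6]c1[nH]c(=O)n2[C@@H](C)c1ccccc1.C=C[CH2:2][Br:8]>>c1[n+:6](c2[nH]c(n([C@@H](C)c3ccccc3)c2nc1OC)=O)[CH2:2]C=C.[Br-:8]`. What happens here is a displacement of halide from an alkyl halide by a pyridine-type ring nitrogen. In the substrate a six-membered ring with two nitrogens is fused to a five-membered ring that carries a carbonyl group and two further nitrogens, one of them bearing a hydrogen. N6 lies in the six-membered ring, and the allyl bromide has Br8 on its methylene carbon C2. N6-C2 forms and C2-Br8 breaks. In the product N6 carries a formal positive charge, and bromide stands apart as the anion.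

The forecaster reasoned that two neutral partners forming a cation and an anion should pay for the separation of charge. It expected the vinyl group to help somewhat through overlap with the bonds changing at C2. The forecaster judged N6 a poor nucleophile because the second ring nitrogen and the urea carbonyl would withdraw electron density. It expected the neighbouring urea nitrogen to donate some density and the methoxy group to help only modestly. The forecaster expected the hydrogen on the urea nitrogen next to N6 to bind the bromine in the reactants. It reasoned that losing this contact for collinear attack should raise the barrier slightly. The forecaster pictured a late transition state with a strongly stretched carbon-bromine bond and a fairly short forming bond.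

The origin of both energies and geometries is OrbMol v2 (a neural network potential). Gas-phase free energy (298 K and 1 atm, Grimme's treatment of low modes) is meant, measured from the complex of the two partners, except where stated. For this step the calculation finds a barrier of 37.2 kcal/mol. The blind guess of 28.0 kcal/mol for the barrier was 9.2 kcal/mol too low. A single starting conformer lies behind the barrier.

Wiberg bond orders and charges are from GFN2-xTB. The computation gives N6-C2 with a bond order of 0.40 at the saddle and C2-Br8 with a bond order of 0.41. The geometry around the central carbon shows N6-C2-Br8 at 166° at the transition state. On the two partners, the substrate has given up charge at the transition state, and the allyl bromide has taken up charge at the saddle point.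

Now the bond to the leaving bromine, which appears in the optimised structures as C2-Br8 measuring 1.96 Å at the path's reactant end and C2-Br8 measuring 2.58 Å at the transition state. The forecast of 2.50 Å for C2-Br8 turned out 0.08 Å too short. The nitrogen-carbon bond remains, with N6-C2 of length 1.47 Å in the path's last minimum and N6-C2 measuring 1.89 Å in the transition state. The forecast of 2.00 Å for N6-C2 lay 0.11 Å too long. The potential was trained to match ωB97M-V in def2-TZVPD.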